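Which bonds are new and which are gone in this step, and what does the calculation give for it and for a further step of its class?

In the reactant `C/[N:9]=[CH:6]/[O:2][C:4](=O)C1CCCC1`, N9 carries a methyl group and is double-bonded to C6, a carbon with one hydrogen, whose single bond runs to O2. O2 is bonded in turn to C4, the carbon of an acyl group, whose remaining partners are a carbonyl oxygen and a carbon of a ring. That ring is a saturated one of five carbons. The product `C[N:9]([CH:6]=[O:2])[C:4](=O)C1CCCC1` is an imide: N9 carries the methyl group, a formyl group made up of C6 and O2, and the acyl group at C4.

As drawn, from left to right, this step is a Mumm rearrangement.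

The new bond on the product side is N9-C4, and O2-C4 is lost. The acyl carbon C4 passes from O2 to N9. C6-O2 rises to a double bond, and C6-N9 drops to a single bond. O2 bridges C6 and C4 in the reactant and is a terminal carbonyl oxygen on C6 in the product. N9 is bonded to two carbonyl carbons, C6 and C4, in the product.

Both levels are run on one set of geometries, from B3LYP-D3(BJ)/def2-SVP; a reaction energy is the difference between the reactant and the product, each at its lowest located minimum; all energies are electronic energies in the gas phase.

The reaction energy of this step is -19.3 kcal/mol at B3LYP/def2-SVP, -21.5 kcal/mol at B3LYP-D3(BJ)/def2-SVP; the shift is -2.2 kcal/mol.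

For this class (147 counted steps), the median shift is -2.5 kcal/mol and eight of ten fall between -3.3 kcal/mol and -1.1 kcal/mol; this step is among those counted and lies inside that span.

For a further step in this class, take 2.5 kcal/mol off its reaction energy at B3LYP/def2-SVP to estimate the one at B3LYP-D3(BJ)/def2-SVP, with a margin of 1.4 kcal/mol, that span's farthest reach from its median; it is the shift's spread that the margin measures: how near either level comes to the true value is another matter.

On this step: -19.3 kcal/mol less 2.5 kcal/mol gives -21.8 kcal/mol; at B3LYP-D3(BJ)/def2-SVP the calculation gives -21.5 kcal/mol; 0.3 kcal/mol apart, inside the margin.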